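In `CC(C)(C)[C:7]#[N+:5][CH-:9]/[C:4](C(F)(F)F)=[N:6]/C>>CC(C)(C)[c:7]1[n:6](C)[c:4](C(F)(F)F)[cH:9][n:5]1`, the one bond that has to be made is C7-N6, and none has to be broken outright. The step drawn here, read from left to right, is a ring closure of a C-imidoyl nitrile ylide to an imidazole. The reactant `C/[N:6]=[C:4](/[CH-:9][N+:5]#[C:7]C(C)(C)C)C(F)(F)F` is an open chain running C7, N5, C9, C4, N6. C7 carries a tert-butyl group and is triple-bonded to N5, which bears the formal positive charge. C9 is a carbon with one hydrogen and the formal negative charge, singly bonded to N5 and to C4. C4 carries a trifluoromethyl group and is double-bonded to N6, and N6 carries a methyl group. The two ends of the chain, C7 and N6, are the atoms that join. C4-N6 drops to a single bond, C9-C4 gains double-bond character, and C7-N5, triple in the reactant, ends up as a bond of the ring. What is new in the product `C[n:6]1[c:4](C(F)(F)F)[cH:9][n:5][c:7]1C(C)(C)C` is a neutral five-membered ring closed by C7-N6, where C7 now bears N6 as well as N5, and N6 now bears three ring and methyl bonds to C7, C4 and its methyl carbon. Gas phase, electronic energies, barriers from the reactant at its lowest located minimum; the geometries come from B3LYP-D3(BJ)/def2-SVP. The barrier of this step: 1.1 kcal/mol at B3LYP-D3(BJ)/def2-SVP; 1.3 kcal/mol at B3LYP-D3(BJ)/def2-TZVP; the move, +0.2 kcal/mol. The class's own record, 77 steps computed alike: a median move of +0.3 kcal/mol, eight of ten from -0.1 kcal/mol to +0.8 kcal/mol: this step lies inside that span. The class's median move, +0.3 kcal/mol, is slight, and the allowance is what counts; what carries over to a next step computed alike is the barrier at B3LYP-D3(BJ)/def2-SVP plus the class's median, with an allowance of 0.5 kcal/mol, as an estimate of the barrier at B3LYP-D3(BJ)/def2-TZVP: for eight of ten or more of the counted steps the allowance was enough. Left as it stands, this step's 1.1 kcal/mol at B3LYP-D3(BJ)/def2-SVP lies 0.2 kcal/mol from its barrier at B3LYP-D3(BJ)/def2-TZVP; the sum with the median, 1.4 kcal/mol, is 0.1 kcal/mol off, within the allowance. This step belongs to the 77 steps counted.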